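Both sulfoxides as drawn, `COc1ccccc1[CH2:8][CH2:9][S@@:4](C)=[O:7]` and `C[S@:4](=[O:7])[CH2:9][CH2:8]c1cccc(F)c1`, carry the same chain: S4 bears a methyl group and O7 and is bonded to C9, C9 is bonded to C8, and C8 bears H8 and an aryl ring. In the first molecule the ring is a 2-methoxyphenyl group, in the second a 3-fluorophenyl group. The reaction of the 2-methoxyphenyl member is drawn as `COc1ccccc1[CH2:8][CH2:9][S@@:4](C)=[O:7]>>COc1ccccc1[CH:8]=[CH2:9].C[S:4][OH:7]`, and that of the 3-fluorophenyl member as `C[S@:4](=[O:7])[CH2:9][CH2:8]c1cccc(F)c1>>C[S:4][OH:7].Fc1cccc([CH:8]=[CH2:9])c1`. Reading either scheme, H8 leaves C8 and a new H8-O7 bond forms, the C9-S4 bond breaks, S4-O7 drops to a single bond, and C8-C9 rises to a double bond.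

The one change sits on C8, an atom that loses its bond to H8: the aryl group there is the group that varies. The methoxy group and the fluorine stand on that ring, away from the reacting atoms.

The forecaster reasoned that H8 would move with proton-like character and that C8 would carry a partial negative charge. It argued that an aryl group drawing density from C8 should lower the barrier, and that a donating one should raise it slightly. The fluorine at the meta position was thought to withdraw density by induction and to make H8 more acidic. The ortho methoxy group was expected to work against the charge on C8 by putting density into the ring. The forecaster reasoned that both effects would be modest because the substituents communicate only through the ring. It expected the 3-fluorophenyl member to have the lower barrier by a small margin.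

Throughout, energies are given in electronic energy at ωB97M-V/def2-TZVP//B3LYP-D3(BJ)/def2-SVP in the gas phase, unless something else is named, and a barrier is counted from the reactant at its lowest located minimum. On direction, the blind forecast that the 3-fluorophenyl member would have the lower barrier holds: the barrier in electronic energy above the reactant at its lowest located minimum at ωB97M-V/def2-TZVP//B3LYP-D3(BJ)/def2-SVP in the gas phase for the 3-fluorophenyl member, 34.1 kcal/mol, is lower than that for the 2-methoxyphenyl member, 36.6 kcal/mol. Concerning the size of the difference, the blind forecast of 1.2 kcal/mol for the gap by which the 3-fluorophenyl member would lie below the other, both barriers taken in electronic energy above the reactant at its lowest located minimum at ωB97M-V/def2-TZVP//B3LYP-D3(BJ)/def2-SVP in the gas phase, came out 1.3 kcal/mol too small, which counts as a hit. From one member to the other, the barrier in electronic energy above the reactant at its lowest located minimum at ωB97M-V/def2-TZVP//B3LYP-D3(BJ)/def2-SVP in the gas phase of the 3-fluorophenyl member lies 2.5 kcal/mol below that of the 2-methoxyphenyl member.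

What, then, does each transition state hold, bond by bond? Here by bond order is meant the Wiberg bond order in the IAO basis, by charge the IAO charge, at B3LYP-D3(BJ)/def2-SVP. The varied group stands on C8. The next bonds to ask about are H8-C8 and H8-O7. At the transition state of the 2-methoxyphenyl member, H8-C8 and H8-O7 are about equally far along, and at the transition state of the 3-fluorophenyl member, H8-C8 and H8-O7 are about equally far along. Along the reaction path as a whole, the transition state is central in both members. Taking in C9-S4 as well, the two members are about the same in the mean share of their change in bond order that the three forming and breaking bonds have made, the charge on H8, the charge on C8, the charge on C9, the charge on S4, the charge on O7 and the synchronicity, all at the transition state.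

Beyond the transition state each member gives an alkene and a sulfur fragment holding the new H8-O7 bond, for the 2-methoxyphenyl member `C=Cc1ccccc1OC` and `CSO`. Where the step ends, the reaction energy in electronic energy between the separate, relaxed molecules of the two sides at ωB97M-V/def2-TZVP//B3LYP-D3(BJ)/def2-SVP in the gas phase for the 3-fluorophenyl member, 18.0 kcal/mol, is lower than that for the 2-methoxyphenyl member, 20.0 kcal/mol. The last comparison returns to the barriers: the barrier in electronic energy above the reactant at its lowest located minimum at B3LYP-D3(BJ)/def2-SVP in the gas phase for the 3-fluorophenyl member, 23.3 kcal/mol, is lower than that for the 2-methoxyphenyl member, 25.2 kcal/mol.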